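`[CH:6]#[N+:7][NH-:3].COC(=O)O[CH:4]=[CH2:5]`

Five reacting atoms make up the ring at the transition state: N3, N7, C6, C5 and C4. The step as drawn, for tracing them: `[CH:6]#[N+:7][NH-:3].COC(=O)O[CH:4]=[CH2:5]>>COC(=O)O[C@@H:4]1[NH:3][N:7]=[CH:6][CH2:5]1`. The step drawn here, read from left to right, is a 1,3-dipolar cycloaddition of a nitrile imine to an alkene.

Start with the nitrile imine. It is the bare parent, a three-atom chain running C6, N7, N3. C6 bears one hydrogen and a triple bond to N7. N7 carries the formal plus charge and a single bond to N3. N3 bears one hydrogen and the formal minus charge. No other group sits on this molecule, so each end of the chain has a hydrogen as its only substituent.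

Now the alkene, with its double bond between C4 and C5. C5 is a methylene end, two hydrogens and nothing else. C4 bears one hydrogen and the oxygen of a methyl carbonate group. The central carbon of that group holds three oxygens: the carbonyl oxygen, the one joined to C4 and the one carrying the methyl. All of this group comes through the step as drawn with its own bonds unchanged, and the reacting atoms are C4 and C5 alone on this partner.

Then the pairing of the ends. C6, the carbon end of the chain, meets the methylene end of the alkene: C6-C5 forms. N3, the nitrogen end, meets the oxygen-bearing carbon: N3-C4 forms. C5-C4 drops to a single bond. C6-N7 goes from triple to double as drawn.

New in the product is a ring closed by those two bonds, neutral as drawn, with the formal charges gone. C4 is now a stereocentre holding the carbonate oxygen and a hydrogen, bonded to N3 on one side and to C5 on the other.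

Counted from the separated molecules; in this class two molecules meet at the saddle point; all at B3LYP-D3(BJ)/def2-SVP, geometries and harmonic frequencies too, as ideal gases at 298.15 K and 1 atm each. A Gibbs free energy of activation adds to the electronic barrier the changes in zero-point energy, thermal enthalpy and, times minus the temperature, entropy. The barrier goes from 4.2 kcal/mol in electronic energy to 16.6 kcal/mol in free energy: by +12.4 kcal/mol. The entropy term alone comes to +11.8 kcal/mol: at the saddle point two molecules move as one unit, and free motion has turned into vibration. 176 reactions counted for the class: a median correction of +13.2 kcal/mol, four in five between +12.5 kcal/mol and +14.3 kcal/mol; here it lies under that range. Among these reactions a correction of +13.2 kcal/mol brought the electronic barrier to the one in free energy, within a margin of 1.1 kcal/mol, in at least four cases in five. 4.2 kcal/mol plus 13.2 kcal/mol makes 17.4 kcal/mol; computed: 16.6 kcal/mol; the gap, 0.8 kcal/mol, lies inside the margin; the margin is the longer of that range's two sides from the median, so a reaction beyond the end nearer the median can still lie inside it.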